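The forecaster could see the structures, the bonds that change, the level and the medium. It could see no number of the calculation, no geometry of the transition state and no energy. The step as drawn is `CC(=O)[N:5]=[S@:6](c1ccccc1)[CH2:9][C:4](C)=[CH2:3]>>CC(=O)[N:5]([CH2:3][C:4](C)=[CH2:9])[S:6]c1ccccc1`. As drawn, from left to right, this step is a [2,3] rearrangement of an allyl sulfilimine to an N-allyl sulfenamide.

In the reactant, S6 carries three groups: the phenyl ring, the nitrogen N5 through a drawn double bond, and the chain that begins at C9. N5 bears the acetyl group. The chain runs from the methylene carbon C9 to C4, which bears a methyl group, and on to the terminal methylene carbon C3 through a double bond. In the product, N5 is bonded to C3, to the acetyl carbon and to S6, and S6 keeps the phenyl ring. The stereocentre marked on sulfur in the reactant is absent in the product, where S6 has two neighbours. The drawing asks for a change at each end of the chain: C3-N5 forms and C9-S6 breaks. Between them, C4-C9 rises to a double bond and C3-C4 drops to a single bond; outside the chain, N5-S6 also drops to a single bond.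

From these structures the forecaster reasoned that the acetyl group would pull electron density from N5. It thought that a weaker nitrogen attacker should raise the barrier. The forecaster argued that the methyl group on C4 would stabilise the developing allyl character. It reasoned that the phenyl group would stabilise the sulfur fragment as C9-S6 loosened. The forecaster assumed that a unimolecular cyclic transition state would cost little entropy, so the free-energy barrier should be mostly enthalpic. The forecaster judged the barrier from these points and named one figure. The forecaster expected C9-S6 to be stretched past its normal length at the transition state. It expected C3-N5 to be still long there. The forecaster reasoned that the carbon-nitrogen bond would form from a longer distance and that the carbon-sulfur bond would be long to begin with. The forecaster judged that bond breaking would be advanced and that bond formation would be incomplete at that point. It concluded that the transition state would be central.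

Throughout what follows, the level is B3LYP-D3(BJ)/def2-SVP in the gas phase, the energies are given in free energy (low modes after Grimme, 1 M) and a barrier is counted from the reactant at its lowest located minimum, unless something else is named. An initial check concerns the nature of the stationary point: the optimised structure has a single imaginary frequency of 209i cm-1. The climb to that structure is an 11.0 kcal/mol barrier at B3LYP-D3(BJ)/def2-SVP in the gas phase, in free energy (low modes after Grimme, 1 M), above the reactant at its lowest located minimum. The blind forecast of 22.0 kcal/mol for the barrier in free energy (low modes after Grimme, 1 M) above the reactant at its lowest located minimum at B3LYP-D3(BJ)/def2-SVP in the gas phase came out 11.0 kcal/mol too high. For the whole step the calculation gives a reaction energy of -28.5 kcal/mol at B3LYP-D3(BJ)/def2-SVP in the gas phase, in free energy (low modes after Grimme, 1 M), between the reactant and the product, each at its lowest located minimum.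

The distances come next. In the calculation the bond that breaks has C9-S6 at 1.88 Å at the reactant end of the path. Stretching it gives C9-S6 at 2.51 Å at the transition state. The forecast of 2.35 Å for C9-S6 came out 0.16 Å too short. The bond that forms has C3-N5 at 1.47 Å at the product end of the path. The structure at the top of the barrier holds C3-N5 at 2.33 Å at the transition state. The forecast of 2.10 Å for C3-N5 came out 0.23 Å too short. In the motion across the barrier, of the stretching of the two forming and breaking bonds in the imaginary mode, C3-N5 makes up 70%.

How far the bonds have come is the remaining question, and by bond order is meant the Wiberg bond order in the IAO basis, by charge the IAO charge. The two bonds at the ends of the chain stand with C3-N5 with a bond order of 0.25 at the transition state and C9-S6 with a bond order of 0.32. The two bonds inside the chain show C4-C9 with a bond order of 1.43 and C3-C4 with a bond order of 1.49. Among the charges, the pair on sulfur is 0.86 e on S6 at the reactant end of the path and 0.57 e on S6 at the transition state. The pair on the carbon that bonds to nitrogen is -0.29 e on C3 at the reactant end of the path and -0.20 e on C3 at the transition state. C3-N5 stands at 26% of its change in bond order, while C9-S6 stands at 62% of its change in bond order. The two forming and breaking bonds have made 44% of their change in bond order on average. At the transition state, C9-S6 is further along than C3-N5. On the overall position of the saddle point, the blind forecast that the transition state would be central holds: the transition state is central. The def2-SVP basis is too small for the bonds of oxidised sulfur. On the same geometries the more reliable ωB97M-V/def2-TZVP puts this step's barrier 11.5 kcal/mol higher than B3LYP-D3(BJ)/def2-SVP does. ωB97M-V/def2-TZVP also gives this step a reaction energy of -21.2 kcal/mol in free energy.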